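Problem. Take the step `C[C@@H](O)[CH2:1][C:8](N)=[O:7]>>C[C@@H](O)[CH2:1][O+:7]=[C-:8]N`, in which the methylene carbon C1 of a primary amide is bonded to the carbonyl carbon on one side of the arrow and to the carbonyl oxygen on the other. How high is the barrier, and what are the lengths of the two bonds to C1 at the transition state? The convention for the answer: unless something else is named, an energy here is an electronic energy at B97-D3/def2-mSVP in the gas phase, and a barrier is counted from the reactant as the data set optimised it. The energies at B97-D3/def2-mSVP are those of the data set of Grambow, Pattanaik and Green; the set checked that the motion of the imaginary mode fits the bonds that change and reports no path followed down from the saddle point; bond orders, charges and any energy named at B3LYP-D3(BJ)/def2-SVP are ours, on the data set's geometries.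

Solution. Read the structures before anything else. In the reactant `C[C@@H](O)[CH2:1][C:8](N)=[O:7]`, C1 is a methylene group between the carbon that carries the hydroxyl group and the amide carbon C8. C8 holds the amino group and is drawn with a double bond to O7. In the product `C[C@@H](O)[CH2:1][O+:7]=[C-:8]N`, C1 is attached to O7, and C8 keeps only the amino group and O7 as neighbours. It is drawn with a formal negative charge, and O7 with a formal positive one. The bookkeeping is short: C1-O7 forms and C1-C8 breaks. The stereocentre and its hydroxyl group are drawn the same on both sides.

What shape does the transition state have? C1, C8 and O7 are the only reacting atoms, and C8 and O7 remain bonded, so the three close a ring of three atoms with C1 held between its old and its new partner.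

Where does C1 sit in that ring? For reference, the calculation gives C1-C8 at 1.54 Å in the reactant as the data set optimised it and C1-O7 at 1.44 Å in the product as the data set optimised it. At the saddle point it gives C1-O7 at 1.82 Å and C1-C8 at 1.91 Å at the transition state, with a single imaginary frequency of 806i cm-1.

How much bonding is left around C1 there? A note on terms: by bond order is meant the Wiberg bond order in the IAO basis, by charge the IAO charge, at B3LYP-D3(BJ)/def2-SVP on the data set's geometries. The calculation gives a bond order of 0.46 for C1-O7 at the transition state and a bond order of 0.46 for C1-C8. For the third edge of the ring it gives a bond order of 1.38 for C8-O7. On the position of the saddle point: on average the two forming and breaking bonds stand at 49% of their change in bond order, and the saddle point is central.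

How high is the barrier for a step that holds C1 between two partial bonds? The calculation gives a barrier of 105.4 kcal/mol in electronic energy at B97-D3/def2-mSVP in the gas phase (above the reactant as the data set optimised it).

Where does the product, with its two formal charges, stand in energy? The calculation gives a reaction energy of 56.1 kcal/mol in electronic energy at B97-D3/def2-mSVP in the gas phase (between the two sides as the data set optimised them). For the way back it gives a reverse barrier of 49.3 kcal/mol in electronic energy at B97-D3/def2-mSVP in the gas phase (above the product as the data set optimised it).

Answer: a barrier of 105.4 kcal/mol in electronic energy at B97-D3/def2-mSVP in the gas phase (above the reactant as the data set optimised it); C1-O7 at 1.82 Å and C1-C8 at 1.91 Å at the transition state.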